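First look, through the forecaster's eyes: `CC(C)[N@H+:3](C)[BH3-:7].O=[C:5]=[O:4]>>CC(C)[N:3](C)[BH2:7].O=[CH:5][OH:4]`. The step drawn here, read from left to right, is a transfer of two hydrogens from an amine borane to carbon dioxide. Partner A is `[BH3-:7][N@@H+:3](C)C(C)C`, which bears H3, N3, H7 and B7, and partner B is `O=[C:5]=[O:4]`, which bears O4 and C5.

I read the drawing carefully, atom by atom. N3 bears H3, a methyl group and an isopropyl group. B7 bears H7 and two further hydrogens. C5 sits between two oxygens, O4 among them, with a double bond to each. On the right of the arrow, the former H7 stands on C5 and the former H3 stands on O4. So two bonds break, H3-N3 and B7-H7. Two bonds form, H3-O4 and H7-C5. That much is fixed by the drawing.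

Now the forecaster's line of thought, which I retell step by step. The forecaster reasoned that H7 would leave B7 as a hydride-like atom toward C5. It expected H3 to leave N3 as a proton toward O4. The forecaster pictured both transfers running together. The forecaster argued that carbon dioxide would be a poor hydride acceptor. It reasoned that C5 would have to bend from linear toward trigonal. It expected that bending to cost energy. The forecaster concluded that the barrier would carry that cost. It guessed a figure for the barrier from a bent, partly reduced partner B and a partly deprotonated N3. The forecaster expected B7-H7 to be stretched beyond its normal length. It expected H7-C5 to be still long at the saddle point. With those two lengths, H7 should stand roughly midway. The forecaster inferred a transition state central between reactant and product.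

Now I turn to the calculation and take one thing at a time. The path has a single stage.

I begin at boron. The path opens with B7-H7 measuring 1.23 Å at the reactant end of the path. Next comes B7-H7 measuring 1.56 Å at the transition state. The forecast of 1.38 Å for B7-H7 turned out 0.18 Å too short.

That settles boron, and I move to carbon. The path closes with H7-C5 measuring 1.12 Å at the product end of the path. The saddle point shows H7-C5 measuring 1.23 Å at the transition state. The forecast of 1.50 Å for H7-C5 turned out 0.27 Å too long.

I take the other hydrogen next. H3 enters with H3-N3 measuring 1.02 Å at the reactant end of the path. The saddle point then holds H3-N3 measuring 1.24 Å at the transition state and H3-O4 measuring 1.24 Å.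

Lengths alone will take me no further. I want a second scale: by bond order is meant the Wiberg bond order in the IAO basis, by charge the IAO charge, at B3LYP-D3(BJ)/def2-SVP. The saddle point carries a B7-H7 bond order of 0.31 at the transition state and an H7-C5 bond order of 0.61. At the transition state, B7-H7 and H7-C5 are about equally far along. To put figures on it, B7-H7 has made 69% of its change in bond order at the transition state, and H7-C5 has made 69% of its change in bond order. For the bonds of H3, H3-N3 has made 49% of its change in bond order, and H3-O4 has made 50% of its change in bond order. Along the path H3-O4 and H3-N3 change together. At the transition state, H3-N3 is less advanced than H7-C5. On average the four forming and breaking bonds stand at 59% of their change in bond order at the transition state. The blind forecast that the transition state would be central holds: the saddle point is central.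

I also want the two bonds that keep their atoms throughout. Here the saddle point has a B7-N3 bond order of 0.98 at the transition state and a C5-O4 bond order of 1.37.

Charge comes next. Which way does it move? I begin with the frontier orbitals. One pairing sets the HOMO of partner A at -7.2 eV at B3LYP-D3(BJ)/def2-SVP against the LUMO of partner B at 0.8 eV at B3LYP-D3(BJ)/def2-SVP. The gap from the HOMO of partner A to the LUMO of partner B at B3LYP-D3(BJ)/def2-SVP, 8.1 eV, is smaller than the gap from the HOMO of partner B to the LUMO of partner A at B3LYP-D3(BJ)/def2-SVP, 10.8 eV. At the saddle point, partner A has given up 0.40 e of charge at the transition state, and partner B has taken up 0.40 e of charge at the transition state. Then I check single atoms, each beside its reactant value. Boron shows -0.36 e on B7 at the reactant end of the path and then -0.08 e on B7 at the transition state. The carbon shows 0.70 e on C5 at the reactant end of the path and then 0.49 e on C5 at the transition state. The oxygen shows -0.37 e on O4 at the reactant end of the path and then -0.47 e on O4 at the transition state.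

One question remains: how high is the climb? I fix the convention now: the setting, unless another is named: electronic energy, PBE0-D3(BJ)/def2-TZVP//B3LYP-D3(BJ)/def2-SVP, the gas phase, with a barrier measured from the separated molecules. Across the whole step the calculation has a reaction energy of 2.3 kcal/mol at PBE0-D3(BJ)/def2-TZVP//B3LYP-D3(BJ)/def2-SVP in the gas phase, in electronic energy, between the separate, relaxed molecules of the two sides. For the climb itself, keeping the structures of the saddle point and of the minima on both sides as B3LYP-D3(BJ)/def2-SVP gave them, the barrier in electronic energy above the separated molecules in the gas phase is 15.7 kcal/mol at B3LYP-D3(BJ)/def2-SVP, 20.2 kcal/mol at M06-2X/6-311+G(d,p), 21.3 kcal/mol at M06-2X/def2-TZVP, 19.1 kcal/mol at ωB97X-D/def2-SVP and 17.6 kcal/mol at PBE0-D3(BJ)/def2-TZVP. The blind forecast of 29.0 kcal/mol for the barrier in electronic energy above the separated molecules at PBE0-D3(BJ)/def2-TZVP//B3LYP-D3(BJ)/def2-SVP in the gas phase turned out 11.4 kcal/mol too high.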